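How high is the barrier when two joined aromatic rings must pass through a common plane, and how far apart can that figure lie for molecules of one kind? The answer starts from the drawings. Case A is `Cl[c:8]1[c:2](-[c:1]2[cH:3]ncc[c:9]2[CH3:4])[n:7](cn1)-[c:6]1ccc(c[cH:5]1)S(=O)(C)=O`: a pyridine ring joined through C1-C2 to an imidazole ring. Case B is `c1cc[c:13]([c:16](-[c:11]2[n:15](cc(C(N[C@H]3[C@@H](O)Cc4ccccc34)=O)[n:14]2)-[c:10]2ccc(cc2)Cl)[cH:17]1)Cl`: a benzene ring joined through C11-C16 to an imidazole ring. Each shows a biaryl-type turn through the plane. In both drawings the axis runs from a carbon of the imidazole ring to a carbon of the other ring, and each end of it has two neighbouring ring atoms whose substituents must pass one another. OrbMol v2 (a neural network potential) gave energies and geometries. Each path runs from a first minimum through a transition state to a second minimum, and its start and end are drawn alike.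

Next to the axis of case A, C8 bears a chlorine, N7 bears an aryl ring, C9 bears a methyl group and C3 bears a hydrogen. Around C11-C16 of case B, C13 bears a chlorine, C17 bears a hydrogen, N15 bears an aryl ring and N14 is bare. Shared by both are the aryl ring on an imidazole nitrogen and one ring hydrogen across the axis; the remaining pair of flanking positions is where the drawings part. These molecules differ in more than the groups beside the axis. Case A carries a methylsulfonyl group para on the aryl ring at N7, whereas case B carries a chlorine para on the aryl ring at N15 and, on its imidazole ring, an amide whose nitrogen joins a hydroxy-substituted indane.

The crossings can now be followed one at a time, beginning with the pyridine ring. At the transition state C9 of case A faces N7 and C3 faces C8. The twist of one ring against the other of case A is about 60° in the first minimum, 14° in the transition structure and about 60° in the second minimum. At the saddle point, where C9 of case A meets N7, H4···C5 is down to 2.47 Å. The group joined through N7-C6 of case A turns as well. Gas-phase electronic energy is meant, measured from the first minimum. The crossing just followed carries a 21.6 kcal/mol barrier for case A. One starting conformer of each molecule was followed. The end of case A lies at 0.0 kcal/mol against the start, which counts as level.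

The benzene ring of the second drawing takes its own route across the plane. In the flat form of case B N15 lines up with C17, and N14 with C13. The angle between the two ring planes of case B moves from about 80° through 1° at the saddle to about 75°. Where N15 of case B passes C17, C10···H17 closes to 2.25 Å at the saddle. N15-C10 of case B turns as well on the way. That route requires an 8.1 kcal/mol barrier for case B. End minus start of case B is 0.1 kcal/mol, too little to call one the lower. The potential was fitted to ωB97M-V with def2-TZVPD. Each figure belongs to the pairing of flanking atoms named above. Each molecule has one computed saddle point here, and others may exist. With that reach stated, the opening question takes its answer for the pair as drawn. Case A has the higher barrier, 13.5 kcal/mol above that of case B.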